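In `COC/[C:4](C)=[S+:5]/[O-:7].C[C:1]#[C:3]Br>>COC[C@:4]1(C)[S:5][O:7][C:3](Br)=[C:1]1C`, a methyl group and a methoxymethyl group sit on C4, which is double-bonded to S5, and S5 bears O7. A methyl group sits on C1 and a bromine atom on C3, the two ends of the triple bond C1-C3.

The step drawn here, read from left to right, is a 1,3-dipolar cycloaddition of a sulfine (a thiocarbonyl oxide) to an alkyne. This sulfine has two forms, and this step starts from the one with the larger group on carbon across from the oxygen; its barrier and reaction energy count from that form alone.

The sulfine is neutral overall and is drawn with separated formal charges, plus on S5 and minus on O7. Its atoms C4, S5 and O7 make a chain of three, and two bonds form at the ends of that chain. O7-C3 forms at the bromine-bearing carbon of the alkyne, and C4-C1 forms at the methyl-bearing carbon. C4-S5 drops to a single bond, and C1-C3 is a double bond in the product, which is drawn with no formal charges. The product has a ring of five atoms in the sequence C4, S5, O7, C3, C1. In it, C3 carries both O7 and the bromine atom. C4 is a stereocentre in the product, drawn with one configuration.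

All barriers rest on electronic energies from B3LYP-D3(BJ)/def2-SVP; as its zero a barrier has the separated molecules; the structures are the gas-phase ones throughout, and a solvent model is laid on them in single-point calculations. From the gas phase to a conductor-like polarizable continuum model of acetonitrile this step's barrier goes from 16.5 kcal/mol to 18.6 kcal/mol, a shift of +2.1 kcal/mol with the change of medium. In the class as counted, 695 steps, the barrier shifts by a median of +3.1 kcal/mol, in eight of ten steps by +1.5 kcal/mol to +4.2 kcal/mol; this step belongs to those counted and lies within that span. With a further step of the class in view, the barrier in the gas phase plus 3.1 kcal/mol serves as the estimate of the one in the conductor-like model of acetonitrile; the margin that goes with the estimate is 1.6 kcal/mol, the farthest that the span runs from its median; the margin speaks of the shift alone and leaves open whether the continuum model is right; with 1.6 kcal/mol of margin on 3.1 kcal/mol, eight cases of ten share the sign of the shift, while its size runs from +1.5 kcal/mol to +4.2 kcal/mol. Carried out on this step, the rule gives 16.5 kcal/mol plus 3.1 kcal/mol, that is 19.6 kcal/mol, beside 18.6 kcal/mol computed in the conductor-like model of acetonitrile; the gap, 1.0 kcal/mol, lies inside the margin; without the 3.1 kcal/mol of the rule the gap is 2.1 kcal/mol. A basis as small as def2-SVP describes oxidised sulfur poorly. This step's gas-phase barrier is better taken from ωB97M-V/def2-TZVP, which on the same geometries gives 26.5 kcal/mol.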